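`CCC[C:5]#[N+:7][S-:4].c1csc([CH:8]=[CH2:3])n1`

Let us put the reaction on the board and start with the bonds. Two new bonds have to form, C5-C3 and S4-C8. No bond breaks outright. C3-C8 drops to a single bond, and C5-N7, drawn as a triple bond in the reactant, stands as a double bond in the product. We write out the whole step for the propyl member: `CCC[C:5]#[N+:7][S-:4].c1csc([CH:8]=[CH2:3])n1>>CCC[C:5]1=[N:7][S:4][C@@H:8](c2nccs2)[CH2:3]1`.

Now let us look at the atoms on the left side. One reactant holds a chain of three atoms, C5, N7 and S4, with a formal plus charge on N7 and a formal minus charge on S4. The other reactant, `[CH2:3]=[CH:8]c1nccs1`, brings the two alkene carbons. C3 is a methylene end, and C8 carries the thiazole ring, attached through the ring carbon that lies between sulfur and nitrogen. Each end of the three-atom chain meets one alkene carbon: C5 goes to C3, and S4 goes to C8. If we walk around the drawn product, the ring runs C5, N7, S4, C8, C3 and back to C5. The alkene end C3 ends up as the ring methylene between C5 and C8, and C8 ends up between C3 and S4, still carrying the thiazole ring. No hydrogen moves anywhere in the step. Neither the thiazole ring nor the group on C5 has a bond on our list.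

All of that is shared by the four members. What differs is the group on C5, and C5 is itself one of the atoms that takes up a new bond. We have `CCC[C:5]#[N+:7][S-:4]`, the propyl member, with a plain three-carbon chain on C5. We have `Fc1ccccc1[C:5]#[N+:7][S-:4]`, the 2-fluorophenyl member, where a phenyl ring stands on C5 and fluorine is on the ring carbon next to the one bonded to C5. We have `COC(=O)C[C:5]#[N+:7][S-:4]`, the (methoxycarbonyl)methyl member, where a single methylene links C5 to the ester group. And we have `[S-:4][N+:7]#[C:5]c1ccc(Cl)cc1`, the 4-chlorophenyl member, where chlorine is on the ring carbon opposite the one bonded to C5.

By what is bonded to C5, the four fall into two pairs. In the propyl member and the (methoxycarbonyl)methyl member, C5 is bonded to a methylene carbon. In the 2-fluorophenyl member and the 4-chlorophenyl member, C5 is bonded to a ring carbon of a phenyl group. The ring pair differ in the halogen and in its place on the ring. The chain pair differ in what stands beyond that methylene: two carbons in the propyl member, the ester group in the (methoxycarbonyl)methyl member.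

That gives us our open questions. How high is the barrier for each group on C5? Which other quantity changes from member to member along with it? And what does the saddle point look like in each member?

Before any energy goes on the board, we fix the convention: the level is ωB97M-V/def2-TZVP//B3LYP-D3(BJ)/def2-SVP in the gas phase and the energies are given in electronic energy, unless something else is named; a barrier is counted from the separated molecules. Now, how high is the barrier for each group? In the calculation, in rising order of the barrier in electronic energy above the separated molecules at ωB97M-V/def2-TZVP//B3LYP-D3(BJ)/def2-SVP in the gas phase: the (methoxycarbonyl)methyl member, 6.2 kcal/mol; the 4-chlorophenyl member, 7.4 kcal/mol, and the 2-fluorophenyl member, 7.7 kcal/mol, and the propyl member, 7.8 kcal/mol, about the same. Across the series we have a range of 1.6 kcal/mol between the lowest and the highest value of the barrier in electronic energy above the separated molecules at ωB97M-V/def2-TZVP//B3LYP-D3(BJ)/def2-SVP in the gas phase in the series. Let us keep the two pairs beside that order on the board.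

Now we take one other quantity at a time, beginning with the step as a whole, from the reactants to the ring. What does each member give? For the whole step, in rising order of the reaction energy in electronic energy between the separate, relaxed molecules of the two sides at ωB97M-V/def2-TZVP//B3LYP-D3(BJ)/def2-SVP in the gas phase: the (methoxycarbonyl)methyl member, -53.9 kcal/mol; the 2-fluorophenyl member, -51.1 kcal/mol, and the 4-chlorophenyl member, -51.1 kcal/mol, about the same; the propyl member, -48.9 kcal/mol.

Next we leave the two ends of the step and go to the saddle point itself. Two distances describe it, one for each new bond. How long is each of them? For the sulfur end of the chain, in rising order of the length of S4-C8 at the transition state: the 2-fluorophenyl member, 2.85 Å, and the 4-chlorophenyl member, 2.87 Å, and the propyl member, 2.88 Å, about the same; the (methoxycarbonyl)methyl member, 2.93 Å. On the carbon end, the optimised structures have C5-C3 at 2.19 Å at the transition state of the propyl member and C5-C3 at 2.22 Å at the transition state of the 2-fluorophenyl member. The two remaining members have C5-C3 at 2.22 Å at the transition state of the (methoxycarbonyl)methyl member and C5-C3 at 2.23 Å at the transition state of the 4-chlorophenyl member.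

Distances are one measure, and bond orders give us another, with each bond counted on its way from the reactants to the product. By bond order is meant the Wiberg bond order in the IAO basis, at B3LYP-D3(BJ)/def2-SVP. How far has each of the two new bonds come, member by member? We begin with the plain chain on C5: C5-C3 has covered 31% of the way to its product bond order at the transition state of the propyl member, and S4-C8 has covered 21% of the way to its product bond order. Turning to the fluorine-bearing ring, C5-C3 has covered 31% of the way to its product bond order at the transition state of the 2-fluorophenyl member, and S4-C8 has covered 22% of the way to its product bond order. The ester group comes next on the board: C5-C3 has covered 28% of the way to its product bond order at the transition state of the (methoxycarbonyl)methyl member, and S4-C8 has covered 19% of the way to its product bond order. With the chlorine-bearing ring, C5-C3 has covered 29% of the way to its product bond order at the transition state of the 4-chlorophenyl member, and S4-C8 has covered 21% of the way to its product bond order. Where does that place the saddle point on the path? The transition state is early in all four members.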